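The formamide `C[CH:2]([CH3:1])[NH:7]C=O` carries an isopropyl group on its nitrogen: the central carbon of that group, C2, bears two methyl groups, one of them C1, together with one hydrogen and the nitrogen N7, and N7 bears C2, a formyl group and the hydrogen H7. The step as drawn is `C[CH:2]([NH:7]C=O)[CH3:1]>>[CH4:1].C/[CH:2]=[N:7]/C=O`. By its class are meant the steps of two public data sets, computed anew, that share its pattern of bonds formed, broken and changed in order between the same elements. One neutral molecule stands on the left of the arrow and two neutral molecules stand on the right, so the step is a fragmentation with no other reagent, and none of the drawn molecules holds a ring or a formal charge. Four atoms carry the change: C1, C2, N7 and H7. N7 and C1 are both joined to C2, so the reacting atoms make up one connected chain, H7, N7, C2, C1, and H7 passes between the two neighbours of C2. The N7-H7 bond breaks and the C1-H7 bond forms. The C1-C2 bond breaks, which detaches C1 from the isopropyl group. The C2-N7 bond rises to a double bond. Two bonds break and one forms, and the fourth change is one of bond order. At the saddle point the reacting atoms form a ring of four atoms. The other methyl group and the hydrogen on C2 stay in place, and so does the formyl group on N7, with its carbon-oxygen double bond drawn alike on both sides. What is new is the methane `[CH4:1]`, where C1 now bears the former H7 as its fourth hydrogen, and the imine `C/C=N/C=O`, whose nitrogen bears the formyl group and no hydrogen. Gas phase, electronic energies, barriers from the minimum at the reactant end of the path; the geometries come from B3LYP-D3(BJ)/def2-SVP. +0.6 kcal/mol: by so much this step's barrier moves from M06-2X/def2-TZVP, 96.9 kcal/mol, to ωB97M-V/def2-TZVP, 97.5 kcal/mol. Of its class 175 steps are computed alike: for them that move has a median of -0.5 kcal/mol, and eight of ten lie between -2.0 kcal/mol and +0.7 kcal/mol: this step lies inside that span. A small median move, -0.5 kcal/mol: what counts on a next step of this class computed alike is the allowance, 1.5 kcal/mol around the barrier at M06-2X/def2-TZVP with the median added: it held in eight of ten or more of these steps. For this step the sum is 96.4 kcal/mol and the barrier at ωB97M-V/def2-TZVP 97.5 kcal/mol: 1.1 kcal/mol apart, within the allowance; taken as it is, the barrier at M06-2X/def2-TZVP misses that at ωB97M-V/def2-TZVP by 0.6 kcal/mol; this step is one of the 175 steps counted.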